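The diene `F/[CH:9]=[CH:5]/[CH:4]=[CH2:3]` carries a fluorine on C9, at one end of its four-carbon chain, and C3 at the other end is a methylene end. C9 is double-bonded to C5, C5 is single-bonded to C4, and C4 is double-bonded to C3. The aldehyde `Fc1cccc([CH:6]=[O:1])c1` has its carbonyl carbon C6 joined to a hydrogen and to a benzene ring that bears a fluorine, and O1 is bonded to C6 alone.

These two molecules can join in two ways, each closing a six-membered ring. On the paths named ortho, C9-C6 forms and C3-O1 closes the ring, as drawn for the exo ortho path in `F/[CH:9]=[CH:5]/[CH:4]=[CH2:3].Fc1cccc([CH:6]=[O:1])c1>>Fc1cccc([C@@H:6]2[C@@H:9](F)[CH:5]=[CH:4][CH2:3][O:1]2)c1`. On the paths named meta, the ends are exchanged: C3-C6 forms and C9-O1 closes the ring, as drawn for the exo meta path in `F/[CH:9]=[CH:5]/[CH:4]=[CH2:3].Fc1cccc([CH:6]=[O:1])c1>>Fc1cccc([C@H:6]2[CH2:3][CH:4]=[CH:5][C@H:9](F)[O:1]2)c1`. In the ortho reaction C6-O1, C9-C5 and C4-C3 each drop to a single bond, and C5-C4 rises to a double bond. Each way of joining then divides into an exo and an endo path with the same bonds and different products: `Fc1cccc([C@H]2OCC=C[C@@H]2F)c1` against `Fc1cccc([C@H]2OCC=C[C@H]2F)c1`, and `Fc1cccc([C@H]2CC=C[C@H](F)O2)c1` against `Fc1cccc([C@@H]2CC=C[C@H](F)O2)c1`. At the transition state of all four paths, the reacting atoms form a ring of six atoms.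

How far have the two new bonds come at each transition state, how high is each barrier, and what goes along with the barrier? Bond orders are Wiberg bond orders in the IAO basis, at B3LYP-D3(BJ)/def2-SVP. On the ortho side, C9-C6 stands at 42% of its change in bond order at the transition state of the exo ortho path, and C3-O1 stands at 45% of its change in bond order. Its endo partner has its own pair of values: C9-C6 stands at 43% of its change in bond order at the transition state of the endo ortho path, and C3-O1 stands at 44% of its change in bond order. Turning to the meta side, C3-C6 stands at 45% of its change in bond order at the transition state of the endo meta path, and C9-O1 stands at 36% of its change in bond order. Its exo partner has the corresponding pair: C3-C6 stands at 43% of its change in bond order at the transition state of the exo meta path, and C9-O1 stands at 37% of its change in bond order.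

The next question concerns the energies. Unless the sentence names something else, read every energy as electronic energy at ωB97M-V/def2-TZVP on geometries from B3LYP-D3(BJ)/def2-SVP in the gas phase and every barrier as measured from the separated molecules. Set side by side, the four paths come out as follows in the calculation: in rising order of the barrier in electronic energy above the separated molecules at ωB97M-V/def2-TZVP//B3LYP-D3(BJ)/def2-SVP in the gas phase: the endo meta path, 21.6 kcal/mol; the exo meta path, 23.4 kcal/mol; the endo ortho path, 25.3 kcal/mol; the exo ortho path, 27.4 kcal/mol. Within the meta pair, the barrier in electronic energy above the separated molecules at ωB97M-V/def2-TZVP//B3LYP-D3(BJ)/def2-SVP in the gas phase of the endo meta path lies 1.8 kcal/mol below that of the exo meta path, and the endo meta path is favoured over the exo meta path, of the paths computed. Across the two ways of joining, the barrier in electronic energy above the separated molecules at ωB97M-V/def2-TZVP//B3LYP-D3(BJ)/def2-SVP in the gas phase of the endo ortho path lies 3.7 kcal/mol above that of the endo meta path. Between the two paths that differ in both name and ring closure, the barrier in electronic energy above the separated molecules at ωB97M-V/def2-TZVP//B3LYP-D3(BJ)/def2-SVP in the gas phase of the exo ortho path lies 5.8 kcal/mol above that of the endo meta path.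

How evenly do the two new bonds share the change at each transition state? On the ortho side, at the transition state of the exo ortho path, C3-O1 and C9-C6 are about equally far along, and at the transition state of the endo ortho path, C3-O1 and C9-C6 are about equally far along. The ortho pair shows a synchronicity of 0.96 at the transition state of the exo ortho path and a synchronicity of 0.99 at the transition state of the endo ortho path. The meta pair shows a synchronicity of 0.89 at the transition state of the endo meta path and a synchronicity of 0.92 at the transition state of the exo meta path.

Where along its path does each saddle point lie? The transition state of the exo ortho path is central, and the transition state of the endo ortho path is central. On the meta side, the transition state of the endo meta path is central, and the transition state of the exo meta path is early.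

The two sides of each reaction can be compared as well: in rising order of the reaction energy in electronic energy between the separate, relaxed molecules of the two sides at ωB97M-V/def2-TZVP//B3LYP-D3(BJ)/def2-SVP in the gas phase: the exo meta path, -33.5 kcal/mol; the endo meta path, -29.0 kcal/mol; the exo ortho path, -25.0 kcal/mol, and the endo ortho path, -24.1 kcal/mol, about the same. Does the reaction energy go along with the barrier here?

Among the four paths, in four of the five pairs that differ in both, the lower barrier in electronic energy above the separated molecules at ωB97M-V/def2-TZVP//B3LYP-D3(BJ)/def2-SVP in the gas phase goes with the lower reaction energy between the separate, relaxed molecules of the two sides, in the other one with the higher; in one further pair the barrier differs though the reaction energy does not.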